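The forecaster's first thought was that this should be one closed loop of bond changes, with a saturated ring carbon-carbon bond paying for it. I start from the same place, the structures.

I have `[CH2:8]1CC[NH:7][CH2:10]1` and `[NH2:4][CH:2]=[O:6]`. The first is a saturated five-membered ring with one nitrogen. The second is a carbonyl group with an amino group on its carbon. The product is `[CH2:10]=[N:7]CC[CH2:8][CH:2]([NH2:4])[OH:6]`, an open chain. I name the players: partner A is `[CH2:8]1CC[NH:7][CH2:10]1`, which bears H7, N7, C8 and C10, and partner B is `[NH2:4][CH:2]=[O:6]`, which bears C2, N4 and O6.

I list the changes. C2-C8 forms. O6-H7 forms. C8-C10 breaks, and that opens the ring. N7-H7 breaks. C10-N7 rises to a double bond. C2-O6 drops to a single bond. The atoms C2, O6, H7, N7, C10 and C8 can be joined in a loop. N4 hangs outside it.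

Now the forecaster's reasoning. The forecaster reasoned that the breaking ring bond had nothing unsaturated next to it to ease its cleavage. It thought the amino group on C2 should make that carbon a poor place for a new bond. It reasoned that the hydrogen on the ring nitrogen should be reluctant to leave. The forecaster judged that the exchange of bonds should cost energy overall. The forecaster concluded that the barrier should be very high. It reasoned that a costly reaction should have a late transition state. The new carbon-carbon bond was expected to be already drawn in toward its final length. The hydrogen was expected to sit closer to the oxygen than to the nitrogen.

I turn to the computed saddle point. I take the geometry before any energy. I begin with the new carbon-carbon contact. The optimised structure has C2-C8 at 2.15 Å at the transition state. On that distance, the forecast of 2.15 Å for C2-C8 is exactly the calculated value and counts as a hit.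

Next the hydrogen. Where does it sit? The saddle point shows O6-H7 at 1.55 Å and N7-H7 at 1.07 Å. For the oxygen end of the transfer: the forecast of 1.22 Å for O6-H7 is 0.33 Å shorter than the calculated value. For reference, the path starts with N7-H7 at 1.03 Å at the reactant end of the path.

Then the ring bond. The calculation finds C8-C10 at 2.48 Å at the transition state. Its starting value is C8-C10 at 1.55 Å at the reactant end of the path.

Lengths are one measure. I want bond orders too. A convention comes in here: by bond order is meant the Wiberg bond order in the IAO basis, by charge the IAO charge, at B3LYP-D3(BJ)/def2-SVP. I go bond by bond. C8-C10 has covered 76% of the way to its product bond order at the transition state. C2-C8 has covered 49% of the way to its product bond order. N7-H7 has covered 21% of the way to its product bond order. O6-H7 has covered 17% of the way to its product bond order. I note the sequence as well: along the path C8-C10 changes before C2-C8, and along the path N7-H7 and O6-H7 change together. I want one figure for all four. On average the four forming and breaking bonds stand at 41% of their change in bond order at the transition state. That brings me to the place of the saddle point on the path. The blind forecast that the transition state would be late does not hold: the saddle point is central.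

Does charge move between the two molecules? Partner A has given up 0.30 e of charge at the transition state. I check C8. It goes from C8 with a charge of -0.26 e at the reactant end of the path to C8 with a charge of -0.42 e at the transition state.

Now energy. I fix the convention before anything else: barriers are counted from the complex of the two partners; unless something else is named they are given in electronic energy, in the gas phase, at ωB97M-V/def2-TZVP//B3LYP-D3(BJ)/def2-SVP. I ask what each molecule pays to reach its shape at the saddle point. The electronic distortion energy of partner B at B3LYP-D3(BJ)/def2-SVP in the gas phase, 24.9 kcal/mol, is smaller than that of partner A, 76.0 kcal/mol. The ledger closes this way: the 76.0 kcal/mol of electronic energy to distort partner A, the 24.9 kcal/mol of electronic energy to distort partner B and the electronic interaction energy of -32.7 kcal/mol between them add up to the barrier of 68.2 kcal/mol in electronic energy above the separated molecules at B3LYP-D3(BJ)/def2-SVP in the gas phase. I also look at the two ends of the path, where I read a 23.2 kcal/mol reaction energy in electronic energy between the minima at the two ends of the path at ωB97M-V/def2-TZVP//B3LYP-D3(BJ)/def2-SVP in the gas phase.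

The remaining question is how high the climb is from the complex. The computed answer is a barrier of 87.1 kcal/mol in electronic energy above the complex of the two partners at ωB97M-V/def2-TZVP//B3LYP-D3(BJ)/def2-SVP in the gas phase. As to the height, the blind forecast of 72.0 kcal/mol for the barrier in electronic energy above the complex of the two partners at ωB97M-V/def2-TZVP//B3LYP-D3(BJ)/def2-SVP in the gas phase lies 15.1 kcal/mol under the calculated value.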